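Start with what you can read off the drawing, `O=[C:3]=[CH:2]F.CC(C)OC[CH:7]=[O:1]>>CC(C)OC[C@@H:7]1[C@H:2](F)[C:3](=O)[O:1]1`: on the left, C2 carries a fluorine and a hydrogen, and its neighbour C3 carries the doubly bonded oxygen of the ketene; on the right, C7 carries a hydrogen and a methylene group, and that methylene group bears an isopropoxy group. As drawn, from left to right, this step is a [2+2] cycloaddition of a ketene with a carbonyl compound to a beta-lactone.

What are the two molecules? The first, `O=[C:3]=[CH:2]F`, is a fluoroketene: a chain of three atoms, C2, C3 and an oxygen, joined by two double bonds, with C3 in the middle. The second, `CC(C)OC[CH:7]=[O:1]`, is an aldehyde, with its carbonyl group made up of C7 and O1 and an ether oxygen on the methylene carbon next to C7.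

Which atoms meet? C2 of the ketene meets C7 of the aldehyde, and C3 of the ketene meets O1. Two bonds form, C2-C7 and C3-O1. And the double bonds that the two molecules bring along? C2-C3 drops to a single bond, and C7-O1 drops to a single bond. Neither atom pair comes apart: C2 stays bonded to C3, and C7 stays bonded to O1.

What is new in `CC(C)OC[C@H:7]1[O:1][C:3](=O)[C@H:2]1F`? A four-membered ring made up of C2, C3, O1 and C7. C3 now bears O1 and keeps its doubly bonded oxygen, C2 bears its fluorine and hydrogen, and C7 bears O1, its hydrogen and the side chain. Both C2 and C7 are drawn with a defined configuration.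

Barriers from the separated molecules, in electronic energy, in the gas phase, on geometries optimised at B3LYP-D3(BJ)/def2-SVP. -6.6 kcal/mol: by so much this step's barrier moves from B3LYP/def2-SVP, 13.5 kcal/mol, to B3LYP-D3(BJ)/def2-SVP, 6.9 kcal/mol. The class's own record, 357 steps computed alike: a median move of -5.8 kcal/mol, eight of ten from -7.6 kcal/mol to -4.4 kcal/mol: this step lies inside that span. Add the class's median to a barrier at B3LYP/def2-SVP: in eight of ten or more of these steps the sum lay within 1.8 kcal/mol of the barrier at B3LYP-D3(BJ)/def2-SVP; on a next step of the class allow for as much. On this step itself 13.5 kcal/mol with the median added gives 7.7 kcal/mol, 0.8 kcal/mol from the 6.9 kcal/mol at B3LYP-D3(BJ)/def2-SVP: within that allowance.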